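`CC[O:2][C:6]1(CC2CCCC2)[N:7]=[N:1]1`

The bonds that have to be broken are C6-N7 and C6-N1, and the drawing marks no new bond between atoms that were apart: `CC[O:2][C:6]1(CC2CCCC2)[N:7]=[N:1]1>>CC[O:2][C:6]CC1CCCC1.[N:7]#[N:1]`. The step drawn here, read from left to right, is a loss of dinitrogen from a diazirine to a carbene. The reactant holds a three-membered ring of one carbon and two nitrogen atoms: C6 is bonded to N7 and to N1, and a double bond joins N7 and N1. C6 is the only ring atom with substituents, and it has four neighbours and no hydrogen. One substituent is an ethoxy group, attached through its oxygen O2. The other is a methylene group that links C6 to a cyclopentane ring. N7 and N1 bear neither hydrogen nor substituent, and no atom of the neutral molecule carries a formal charge as drawn. Cleavage of C6-N7 and C6-N1 releases the two nitrogen atoms as one molecule, in which N7-N1 rises to a triple bond. In the other product, C6 now has just two bonded neighbours, O2 and the methylene carbon, and it is the divalent carbene centre. In this class one molecule passes through the saddle point; its barriers here are measured from the reactant at its lowest located minimum, at B3LYP-D3(BJ)/def2-SVP, on that level's own geometries and harmonic frequencies, the gas ideal at 1 atm, 298.15 K. Three terms lead from the electronic barrier to the free energy of activation: zero-point energy, thermal enthalpy, and minus the temperature times the entropy, each as a change. For this step the calculation gives 27.1 kcal/mol in electronic energy and 25.7 kcal/mol in free energy: its correction is -1.4 kcal/mol. Four in five of 106 counted steps of the class show a correction from -3.0 kcal/mol to -1.3 kcal/mol, median -2.3 kcal/mol; this step's correction lies inside that range. With only the electronic barrier of a further step in hand: take off 2.3 kcal/mol, keep 1.0 kcal/mol as margin; at least four of five counted steps lay inside. What the median correction gives here, 24.8 kcal/mol, misses the computed 25.7 kcal/mol by 0.9 kcal/mol: inside the margin.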